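`O=C(C(F)(F)F)[C@H:5]1[CH:6]=[CH:7][CH2:1][O:2][S@:3]1=O`

Notes to self on this sultine. C5 carries a trifluoroacetyl group and one hydrogen, and its two ring bonds run to C6 and S3. S3 holds a doubly bonded oxygen as well as its ring bond to O2, and C1 is a methylene between C7 and O2. C5 and S3 are both drawn as stereocentres. The step as drawn: `O=C(C(F)(F)F)[C@H:5]1[CH:6]=[CH:7][CH2:1][O:2][S@:3]1=O>>O=C(C(F)(F)F)/[CH:5]=[CH:6]/[CH:7]=[CH2:1].O=[S:3]=[O:2]`. As drawn, from left to right, this step is a retro-hetero-Diels-Alder loss of sulfur dioxide from a sultine to a diene.

The left side is one molecule, a six-membered ring running C5, C6, C7, C1, O2, S3, with its one ring double bond between C6 and C7. The right side is two molecules. One is the open-chain diene, with the trifluoroacetyl group on C5 and a methylene end at C1. The other is sulfur dioxide, made up of S3, O2 and the oxygen already double-bonded to S3. Two ring bonds break: C5-S3 and C1-O2. C5-C6 rises to a double bond, drawn trans, and C7-C1 rises to a double bond. C6-C7 drops to a single bond. O2-S3 rises to a double bond. Neither C5 nor S3 is a stereocentre on the right.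

The comparison is of electronic energies in the gas phase; each reaction energy is taken between the separate, relaxed molecules of the two sides; only the level of the energy changes: the geometries are those of B3LYP-D3(BJ)/def2-SVP. For this step the calculation gives a reaction energy of 3.1 kcal/mol at M06-2X/def2-TZVP and of 1.0 kcal/mol at ωB97M-V/def2-TZVP; the shift is -2.1 kcal/mol. Within the class, over 326 counted steps, the shift has a median of -2.0 kcal/mol, eight of ten from -2.5 kcal/mol to -1.1 kcal/mol; this step, one of those counted, lies inside that span. With a further step of this class in hand, its reaction energy at M06-2X/def2-TZVP less 2.0 kcal/mol stands for the one at ωB97M-V/def2-TZVP, give or take 0.9 kcal/mol, as far as that span reaches from the median; what the margin covers is the shift's spread among the counted steps, not the error of either level. Worked on this step, 3.1 kcal/mol less 2.0 kcal/mol makes 1.1 kcal/mol, where ωB97M-V/def2-TZVP gives 1.0 kcal/mol, a gap of 0.1 kcal/mol, inside the margin.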